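What did the forecaster have to go on? Only the drawn structures, the bonds that change, and the question asked; no energy, no optimised geometry, no computed electron count. The reaction is `o1[cH:9][cH:4][cH:5][cH:2]1.O=[N+]([O-])/[CH:8]=[CH:3]/C(F)(F)F>>O=[N+]([O-])[C@@H:8]1[C@H:9]2O[C@H:2]([CH:5]=[CH:4]2)[C@H:3]1C(F)(F)F`. To name the two molecules: partner A is `[cH:5]1[cH:4][cH:9]o[cH:2]1`, which bears C2, C4, C5 and C9, and partner B is `O=[N+]([O-])/[CH:8]=[CH:3]/C(F)(F)F`, which bears C3 and C8. In the drawing, the five-membered ring of partner A holds one oxygen, flanked by C9 and C2. In partner B, C8 bears the nitro group and C3 bears the trifluoromethyl group. C9-C8 forms and C2-C3 forms. C4-C5 rises to a double bond, and C8-C3 drops to a single bond. The reacting atoms form a ring of six at the transition state, and the path treated is the endo one.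

From this the forecaster reasoned that the nitro group pulls electron density away from C3, so that C3 should be the carbon attacked by the ring terminus. It reasoned that negative charge gathering on C8 would be steadied by the nitro group, so that C8 need not bond until further on. C2-C3 was therefore expected to be the tighter contact at the saddle point, and C9-C8 was expected to be considerably longer. On the barrier, the forecaster argued that partner A should be a reluctant partner, since its ring stabilisation would have to be given up. It thought that the electron poverty of partner B should offset this, so that the climb would land in a middle range. The forecaster concluded that the saddle point would lie nearer the reactants, since one bond should be only partly made and the ring should still keep its shape.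

What has to be known to test this? The two distances come up at once. The optimised saddle point has C9-C8 at 2.26 Å at the transition state. On that contact, the forecast of 2.52 Å for C9-C8 is 0.26 Å longer than the calculated value. The other forming bond is found as C2-C3 at 2.01 Å. The forecast of 2.10 Å for C2-C3 is 0.09 Å longer than the calculated value and counts as a hit.

A distance alone does not tell how much bonding is present, and a definition is needed for that: bond orders are Wiberg bond orders in the IAO basis and charges are IAO charges, at B3LYP-D3(BJ)/def2-SVP. With this measure, C9-C8 has covered 36% of the way to its product bond order at the transition state, and C2-C3 has covered 52% of the way to its product bond order. For the pair, on average the two forming bonds stand at 44% of their change in bond order. As to where the saddle point stands between the two ends, the blind forecast that the transition state would be early does not hold: the saddle point is central. How much charge has passed between the molecules at that point? In the calculation, partner A has given up 0.27 e of charge at the transition state.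

What does it cost to reach this geometry? A convention must be fixed for every energy: energies are given in electronic energy at ωB97M-V/def2-TZVP//B3LYP-D3(BJ)/def2-SVP in the gas phase, unless something else is named, and a barrier is counted from the separated molecules. Bending the molecules takes 19.3 kcal/mol of electronic energy to distort partner A into its transition-state shape at B3LYP-D3(BJ)/def2-SVP in the gas phase and 17.1 kcal/mol of electronic energy to distort partner B into its transition-state shape at B3LYP-D3(BJ)/def2-SVP in the gas phase. Set against this stands an electronic interaction energy of -29.0 kcal/mol between the two distorted partners at the transition state at B3LYP-D3(BJ)/def2-SVP in the gas phase. How does the functional bear on the height? A simpler treatment yields a barrier in electronic energy above the separated molecules at B3LYP/6-31G(d)//B3LYP-D3(BJ)/def2-SVP in the gas phase that comes to 15.5 kcal/mol. At the far end of the path lies a reaction energy of -20.7 kcal/mol in electronic energy between the separate, relaxed molecules of the two sides at ωB97M-V/def2-TZVP//B3LYP-D3(BJ)/def2-SVP in the gas phase. The reference treatment arrives at a barrier in electronic energy above the separated molecules at ωB97M-V/def2-TZVP//B3LYP-D3(BJ)/def2-SVP in the gas phase that comes to 11.5 kcal/mol. Regarding that height, the blind forecast of 15.5 kcal/mol for the barrier in electronic energy above the separated molecules at ωB97M-V/def2-TZVP//B3LYP-D3(BJ)/def2-SVP in the gas phase lies 4.0 kcal/mol over the calculated value.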